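Take the bonds that have to change in `C[CH:4](C)[S:2][S@@:1](Cc1ccccc1)=[O:9]>>C[C:4](C)=[S:2].c1ccc(C[S:1][OH:9])cc1`. H4-O9 forms, while H4-C4 and S2-S1 break. What happens to the rest of the drawing? C4-S2 rises to a double bond, and S1-O9 drops to a single bond. Follow the hydrogen: H4 leaves C4, the carbon that carries two methyl groups, and lands on O9, the oxygen on S1. Where does the benzyl group end up? It stays on S1 and leaves in `[OH:9][S:1]Cc1ccccc1`, while C4 and S2 end up in `C[C:4](C)=[S:2]`. At the transition state the reacting atoms form a ring of five atoms: H4, C4, S2, S1 and O9.

As drawn, from left to right, this step is a syn elimination of a thiosulfinate over five centres, giving a thiocarbonyl compound and a sulfenic acid.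

Now for what is still open. How high does the saddle point stand above the reactant? How far does that height move when you change the kind of energy you quote? And where does the step end?

Write down the setting, unless another is named: electronic energy, ωB97M-V/def2-TZVP//B3LYP-D3(BJ)/def2-SVP, the gas phase, with a barrier measured from the reactant at its lowest located minimum. How high, then? The calculation finds a 29.9 kcal/mol barrier in electronic energy above the reactant at its lowest located minimum at ωB97M-V/def2-TZVP//B3LYP-D3(BJ)/def2-SVP in the gas phase.

Now go along the kinds of energy, one at a time. What do you get with the zero-point energy in the count? You get a 26.1 kcal/mol barrier in electronic energy with zero-point energy above the reactant at its lowest located minimum at ωB97M-V/def2-TZVP//B3LYP-D3(BJ)/def2-SVP in the gas phase.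

The enthalpy of activation is the difference in enthalpy between the transition state and the reactant: the electronic energy with the zero-point energy and the thermal corrections at constant pressure included. For this saddle point you have a 25.9 kcal/mol barrier in enthalpy above the reactant at its lowest located minimum at ωB97M-V/def2-TZVP//B3LYP-D3(BJ)/def2-SVP in the gas phase.

And free energy? Take the harmonic form to begin with, and you have a 26.5 kcal/mol barrier in free energy (harmonic, 1 atm) above the reactant at its lowest located minimum at ωB97M-V/def2-TZVP//B3LYP-D3(BJ)/def2-SVP in the gas phase. What if the low modes get a different treatment? Then the value is a 26.1 kcal/mol barrier in free energy (low modes after Grimme, 1 atm) above the reactant at its lowest located minimum at ωB97M-V/def2-TZVP//B3LYP-D3(BJ)/def2-SVP in the gas phase.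

Last, change the standard state. With the low modes treated in that way, you arrive at a 26.1 kcal/mol barrier in free energy (low modes after Grimme, 1 M) above the reactant at its lowest located minimum at ωB97M-V/def2-TZVP//B3LYP-D3(BJ)/def2-SVP in the gas phase. The harmonic form now stands at a 26.5 kcal/mol barrier in free energy (harmonic, 1 M) above the reactant at its lowest located minimum at ωB97M-V/def2-TZVP//B3LYP-D3(BJ)/def2-SVP in the gas phase.

You can read these moves a second way, as shifts. At B3LYP-D3(BJ)/def2-SVP in the gas phase, enthalpy in place of electronic energy lowers the barrier, counted from the reactant at its lowest located minimum, by 4.0 kcal/mol. What is the next shift? At B3LYP-D3(BJ)/def2-SVP in the gas phase, free energy (low modes after Grimme, 1 M) in place of electronic energy lowers the barrier, counted from the reactant at its lowest located minimum, by 3.8 kcal/mol.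

Where does the step lead? It leads to a 12.9 kcal/mol reaction energy in electronic energy between the minima at the two ends of the path at ωB97M-V/def2-TZVP//B3LYP-D3(BJ)/def2-SVP in the gas phase. The path also carries a 5.6 kcal/mol reaction energy in electronic energy between the minima at the two ends of the path at B3LYP-D3(BJ)/def2-SVP in the gas phase.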